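Let us begin with what is on the board. In `C1CC1[N+:7](=[CH2:8])[O-:9]` the cyclopropyl group stands on N7, C8 is a methylene end, and O9 carries the formal negative charge. In `N#CC[CH:1]=[CH2:3]` the double bond runs between C1 and C3: C1 bears the cyanomethyl group, and C3 is a methylene end. One methylene carbon separates the cyano group from the double bond.

Now the fork. The two ends of the nitrone, C8 and O9, can meet the two alkene carbons in two ways. If O9 goes to C1, then O9-C1 forms and C8-C3 forms, and the product ring has its oxygen next to the substituted carbon. If O9 goes to C3, then O9-C3 forms and C8-C1 forms. Each way of joining comes in an exo and an endo form. That gives four paths, named for the shape and for where the substituted carbon lands: the exo substituted carbon at oxygen path, the exo substituted carbon at carbon path, the endo substituted carbon at oxygen path and the endo substituted carbon at carbon path. On every one of them the reacting atoms form a ring of five atoms at the transition state. Written out with labels, the exo pair is `C1CC1[N+:7](=[CH2:8])[O-:9].N#CC[CH:1]=[CH2:3]>>N#CC[C@H:1]1[O:9][N:7](C2CC2)[CH2:8][CH2:3]1` and `C1CC1[N+:7](=[CH2:8])[O-:9].N#CC[CH:1]=[CH2:3]>>N#CC[C@H:1]1[CH2:8][N:7](C2CC2)[O:9][CH2:3]1`. Both oxygen paths end in `N#CC[C@@H:1]1[CH2:3][CH2:8][N:7](C2CC2)[O:9]1`. The carbon paths end in `N#CC[C@@H:1]1[CH2:3][O:9][N:7](C2CC2)[CH2:8]1` and `N#CC[C@H:1]1[CH2:3][O:9][N:7](C2CC2)[CH2:8]1`, drawn with opposite configuration at C1. These are mirror images, and since the reactants are achiral, each carbon path gives both.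

From the structures alone, what would one expect? The forecaster reasoned that the cyanomethyl group would act as a mildly withdrawing appendage on C1. The forecaster judged that O9 would be the more nucleophilic and more compact end of the nitrone and should bond to C1. The forecaster expected that C8 would bond to C3, and that the forming carbon-carbon bond would stay away from the substituent. Both oxygen paths should therefore lie below both carbon paths. The forecaster thought that the endo form would place the cyanomethyl group close to the cyclopropyl group on nitrogen. Each exo form should therefore lie below its endo partner. The endo substituted carbon at carbon path was expected to be the highest of the four.

Barriers are counted from the separated molecules; unless something else is named they are given in electronic energy, in the gas phase, at ωB97M-V/def2-TZVP//B3LYP-D3(BJ)/def2-SVP. On the order of the four paths, the blind forecast that the barriers would rise in the order the exo substituted carbon at oxygen path, the endo substituted carbon at oxygen path, the exo substituted carbon at carbon path and the endo substituted carbon at carbon path does not hold: in rising order of the barrier in electronic energy above the separated molecules at ωB97M-V/def2-TZVP//B3LYP-D3(BJ)/def2-SVP in the gas phase: the exo substituted carbon at oxygen path, 9.2 kcal/mol; the endo substituted carbon at carbon path, 12.3 kcal/mol; the exo substituted carbon at carbon path, 13.7 kcal/mol, and the endo substituted carbon at oxygen path, 13.9 kcal/mol, about the same.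

Next we set two of the paths side by side: the exo substituted carbon at oxygen path is favoured over the endo substituted carbon at carbon path, of the paths computed. The barrier in electronic energy above the separated molecules at ωB97M-V/def2-TZVP//B3LYP-D3(BJ)/def2-SVP in the gas phase of the exo substituted carbon at oxygen path lies 3.1 kcal/mol below that of the endo substituted carbon at carbon path. Inside the oxygen pair, the barrier in electronic energy above the separated molecules at ωB97M-V/def2-TZVP//B3LYP-D3(BJ)/def2-SVP in the gas phase of the endo substituted carbon at oxygen path lies 4.7 kcal/mol above that of the exo substituted carbon at oxygen path. Across the two exo forms, the barrier in electronic energy above the separated molecules at ωB97M-V/def2-TZVP//B3LYP-D3(BJ)/def2-SVP in the gas phase of the exo substituted carbon at oxygen path lies 4.5 kcal/mol below that of the exo substituted carbon at carbon path.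

Now the saddle points themselves: how far have the new bonds come? By bond order is meant the Wiberg bond order in the IAO basis, by charge the IAO charge, at B3LYP-D3(BJ)/def2-SVP. We take the oxygen pair to begin with. C8-C3 stands at 45% of its change in bond order at the transition state of the exo substituted carbon at oxygen path, and O9-C1 stands at 35% of its change in bond order. The transition state of the exo substituted carbon at oxygen path is central. C8-C3 stands at 44% of its change in bond order at the transition state of the endo substituted carbon at oxygen path, and O9-C1 stands at 36% of its change in bond order. The transition state of the endo substituted carbon at oxygen path is early. Then the carbon pair. C8-C1 stands at 44% of its change in bond order at the transition state of the exo substituted carbon at carbon path, and O9-C3 stands at 40% of its change in bond order. C8-C1 and O9-C3 are about equally far along at the transition state of the exo substituted carbon at carbon path, and the transition state of the exo substituted carbon at carbon path is central. C8-C1 stands at 45% of its change in bond order at the transition state of the endo substituted carbon at carbon path, and O9-C3 stands at 39% of its change in bond order. The transition state of the endo substituted carbon at carbon path is central.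

We turn to the alkene carbons at these saddle points. The charges come to -0.07 e on C1 at the transition state of the exo substituted carbon at oxygen path and -0.32 e on C3. The endo partner has -0.07 e on C1 at the transition state of the endo substituted carbon at oxygen path and -0.32 e on C3. On the exo carbon side we find -0.17 e on C1 at the transition state of the exo substituted carbon at carbon path and -0.22 e on C3. On the endo carbon side there stand -0.17 e on C1 at the transition state of the endo substituted carbon at carbon path and -0.22 e on C3.

Last, the products. In rising order of the reaction energy in electronic energy between the separate, relaxed molecules of the two sides at ωB97M-V/def2-TZVP//B3LYP-D3(BJ)/def2-SVP in the gas phase: the endo substituted carbon at oxygen path, -37.2 kcal/mol, and the exo substituted carbon at oxygen path, -37.2 kcal/mol, about the same; the endo substituted carbon at carbon path, -34.0 kcal/mol, and the exo substituted carbon at carbon path, -34.0 kcal/mol, about the same. Does the reaction energy go along with the barrier here? Among the four paths, in two of the three pairs that differ in both, the lower barrier in electronic energy above the separated molecules at ωB97M-V/def2-TZVP//B3LYP-D3(BJ)/def2-SVP in the gas phase goes with the lower reaction energy between the separate, relaxed molecules of the two sides, in the other one with the higher: the two do not go one way together; in two further pairs the barrier differs though the reaction energy does not.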